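`CC(O)C1(C)N[CH:3]1[OH:9]`

Bonds to be made and broken, H9-H3 on the one hand and C3-H3 and O9-H9 on the other, are read from the reaction as drawn: `CC(O)C1(C)N[CH:3]1[OH:9]>>CC(O)C1(C)N[C:3]1=[O:9].[H][H]`. What changes in this step is this: a hydrogen-hydrogen bond forms, a carbon-hydrogen bond breaks, a hydrogen-oxygen bond breaks and a carbon-oxygen single bond becomes a double bond; the class of this step holds steps that start from one molecule, taken from two public data sets and computed anew, that share one pattern of such changes with it. Membership goes by the changing bonds and by which of them share an atom, not by what else the molecule bears; the largest member has 9 non-hydrogen atoms.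

What is the starting molecule? `CC(O)C1(C)N[CH:3]1[OH:9]` is a saturated three-membered ring of two carbons and one nitrogen, and it carries no formal charge. The ring nitrogen bears a hydrogen. One ring carbon bears two substituents: a methyl group and an ethyl side chain with a hydroxyl group on the carbon attached to the ring. The other ring carbon is C3.

What sits at the reacting atoms? C3 has four neighbours: the ring nitrogen, the substituted ring carbon, H3 and O9. O9 is the oxygen of a hydroxyl group, bonded to C3 and to H9. H3 and H9 stand on two atoms that are directly bonded to each other.

Where do the two hydrogens go? They leave as one molecule of dihydrogen, `[H][H]`. At the saddle point the reacting atoms C3, H3, H9 and O9 form a ring of four atoms.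

What is new in the product? In `CC(O)C1(C)N[C:3]1=[O:9]`, C3-O9 rises to a double bond, which makes C3 a carbonyl carbon with no hydrogen on it, and O9 bears no hydrogen.

Barriers from the minimum at the reactant end of the path, in electronic energy, in the gas phase, on geometries optimised at B3LYP-D3(BJ)/def2-SVP.

At M06-2X/def2-TZVP this step's barrier is 95.9 kcal/mol, at ωB97M-V/def2-TZVP 93.7 kcal/mol: a move by -2.2 kcal/mol. For that change the class's median is -1.8 kcal/mol over 106 steps computed alike; eight of ten lie between -2.7 kcal/mol and -1.4 kcal/mol; this step lies inside that span. What carries over to a next step computed alike is the barrier at M06-2X/def2-TZVP plus the class's median, with an allowance of 0.9 kcal/mol, as an estimate of the barrier at ωB97M-V/def2-TZVP: eight of ten or more of the counted steps lay inside. Left as it stands, this step's 95.9 kcal/mol at M06-2X/def2-TZVP lies 2.2 kcal/mol from its barrier at ωB97M-V/def2-TZVP; with the median added the sum reads 94.1 kcal/mol and misses by 0.4 kcal/mol: within the allowance. This step is one of the 106 steps counted.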